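I start from the bonds in `C[C:6]#[N+:7][C-:3](c1cccnc1)[CH:2]=[C:4](C)[CH3:1]>>C/[CH:6]=[N:7]/[C:3](c1cccnc1)=[CH:2]\[C:4](C)=[CH2:1]`: H1-C6 forms and H1-C1 breaks. One hydrogen moves, then. It leaves C1, a methyl carbon on C4, and lands on C6, the nitrile carbon. I read the chain between those two carbons: C4, C2, C3 and N7 lie along it. C3 carries the pyridine ring throughout.

Now the backbone. C1-C4 rises to a double bond. C4-C2 drops to a single bond. C2-C3 rises to a double bond. C6-N7 drops from a triple to a double bond. The reactant carries a formal plus on N7 and a formal minus on C3, and the product as drawn carries neither. I have the change in hand, so I can name it.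

As drawn, from left to right, this step is a [1,6] shift of hydrogen from a methyl group, cis to the dipole on the far carbon of the vinyl group, to the nitrile carbon of a C-vinyl nitrile ylide, giving a 2-azatriene.

That gives me a start and an end. Three questions remain. How high is the saddle point between them? From where do I count that height? Does it move when the same structures go to another method?

I fix my terms here: the level is ωB97M-V/def2-TZVP//B3LYP-D3(BJ)/def2-SVP in the gas phase, the energies are given in electronic energy and a barrier is counted from the reactant at its lowest located minimum, unless something else is named.

The saddle point gives a 14.2 kcal/mol barrier at ωB97M-V/def2-TZVP//B3LYP-D3(BJ)/def2-SVP in the gas phase, in electronic energy, above the reactant at its lowest located minimum. I keep that as my reference number.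

Next, the zero. This is one molecule, so the count starts from the reactant itself. The path, though, ends in a minimum of its own on that side. I take that minimum as a second zero. With it I get a 14.1 kcal/mol barrier at ωB97M-V/def2-TZVP//B3LYP-D3(BJ)/def2-SVP in the gas phase, in electronic energy, above the minimum at the reactant end of the path.

Now the method. I hold the geometries still and change only the energy evaluation.

Level after level on the same structures (the saddle point and the minima on both sides, from B3LYP-D3(BJ)/def2-SVP), the barrier in electronic energy above the reactant at its lowest located minimum in the gas phase reads 11.0 kcal/mol at B3LYP-D3(BJ)/def2-SVP, 11.9 kcal/mol at B3LYP/6-31G(d), 14.4 kcal/mol at M06-2X/6-311+G(d,p) and 14.2 kcal/mol at ωB97M-V/def2-TZVP.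

I take the shifts one at a time, starting with the older functional.

Going from B3LYP-D3(BJ)/def2-SVP to B3LYP/6-31G(d)//B3LYP-D3(BJ)/def2-SVP, in electronic energy in the gas phase, moves the barrier, counted from the reactant at its lowest located minimum, by 0.9 kcal/mol: the two values count as about the same.

Then the next one.

Going from B3LYP-D3(BJ)/def2-SVP to M06-2X/6-311+G(d,p)//B3LYP-D3(BJ)/def2-SVP, in electronic energy in the gas phase, raises the barrier, counted from the reactant at its lowest located minimum, by 3.4 kcal/mol.

I leave the saddle point there and go on to the product end.

The step shows a -15.8 kcal/mol reaction energy at B3LYP-D3(BJ)/def2-SVP in the gas phase, in electronic energy, between the minima at the two ends of the path.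

The step ends with a -22.0 kcal/mol reaction energy at ωB97M-V/def2-TZVP//B3LYP-D3(BJ)/def2-SVP in the gas phase, in electronic energy, between the minima at the two ends of the path.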